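Let us start at the reactant end, with both molecules intact on the board. One partner is `[CH:8]#[N+:2][O-:3]`: three heavy atoms in a row, C8 drawn with a triple bond to N2, a formal positive charge on N2 and a formal negative charge on O3. The other is `N#CCOC(=O)[CH:6]=[CH2:7]`: an alkene, C6 and C7, in which C6 carries the ester group and C7 is the methylene end. The ester oxygen carries a methylene group that bears the cyano group, and nothing in that side chain changes as drawn.

The product is `N#CCOC(=O)[C@@H:6]1[CH:8]=[N:2][O:3][CH2:7]1`. We read off what has to happen. C8-C6 forms and O3-C7 forms, so two new bonds close a ring, and that ring has five members: C6, C8, N2, O3 and C7. C8-N2 drops to a double bond. C6-C7 drops to a single bond. The carbon end of the three-atom partner goes to the alkene carbon that holds the ester, and the oxygen end goes to the methylene carbon. C6 becomes a stereocentre.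

So we write our questions in the corner of the board. Does the path run through in one go, or does it pause somewhere? Where on it does the transition state lie? How far have the two new bonds come there? And how high is the climb?

We need conventions in place now. For the bookkeeping of bonds, the charges are IAO charges and the bond orders are of Wiberg's kind, in the IAO basis. For the energies, barriers are counted from the complex of the two partners; unless something else is named they are given in electronic energy, in the gas phase, at B3LYP-D3(BJ)/def2-SVP.

We begin with the two gaps that have to close, carbon to carbon and oxygen to carbon. 2% into the stretch of the path in which the bonds change, the electronic energy at B3LYP-D3(BJ)/def2-SVP in the gas phase stands at 7.4 kcal/mol above the complex of the two partners; C8-C6 is 2.69 Å long (bond order 0.04), O3-C7 is 2.50 Å long (0.07).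

Next, the overall shape of the route: in the calculation, the path runs in one stage.

Then we look for the top. The reacting atoms form a ring of five atoms there, with the ester carbonyl group s-cis to the reacting C6-C7 double bond, and the transition state lies at 40% of the stretch of the path in which the bonds change. Taking all the changing bonds as the yardstick, judged by how far the bond changes have come, the transition state is early. What about the two new bonds against each other at that point? Here at the transition state, O3-C7 and C8-C6 are about equally far along.

Now the height itself. The climb to this saddle point comes out as a 16.1 kcal/mol barrier in electronic energy above the complex of the two partners at B3LYP-D3(BJ)/def2-SVP in the gas phase. On the same geometries, the second method yields an 18.2 kcal/mol barrier in electronic energy above the complex of the two partners at ωB97M-V/def2-TZVP//B3LYP-D3(BJ)/def2-SVP in the gas phase.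

Beyond the top we keep our eyes on the same two contacts and ask where each one crosses its midpoint. For the carbon-carbon contact, C8-C6 reaches half of its change at 53% of the stretch of the path in which the bonds change. For the oxygen-carbon contact, O3-C7 reaches half of its change at 55% of that stretch.

One more stop, on the product side, where the thing to look at is again the two ring-closing distances and what the energy has become. 74% into the stretch of the path in which the bonds change, the electronic energy at B3LYP-D3(BJ)/def2-SVP in the gas phase stands at 1.1 kcal/mol below the complex of the two partners; C8-C6 is 1.80 Å long (bond order 0.76), O3-C7 is 1.88 Å long (0.67).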